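Draw the two reactions out and the reacting atoms look alike. The azide is `C=C[N:3]=[N+:5]=[N-:2]` in both: N3 carries the vinyl group, N5 sits in the middle of the chain, and N2 is the bare end. The alkynes are `[CH:9]#[C:8]COC(=O)OC` and `[CH:9]#[C:8]CC(F)(F)F`. In each, C9 is the terminal carbon with its hydrogen, and C8 is the internal carbon with a methylene group on it. The reactions as drawn are `C=C[N:3]=[N+:5]=[N-:2].COC(=O)OC[C:8]#[CH:9]>>C=C[n:3]1[n:5][n:2][cH:9][c:8]1COC(=O)OC` for the methoxycarbonyloxy member and `C=C[N:3]=[N+:5]=[N-:2].FC(F)(F)C[C:8]#[CH:9]>>C=C[n:3]1[n:5][n:2][cH:9][c:8]1CC(F)(F)F` for the trifluoromethyl member. Two bonds form, N3-C8 and N2-C9. The drawn product has a five-membered triazole ring, with the vinyl group and the methylene group on neighbouring ring atoms.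

The one change stands on no reacting atom. It sits one atom out from C8, on that methylene group: a methoxycarbonyloxy group, bonded through oxygen, in one alkyne and a trifluoromethyl group, bonded through carbon, in the other. C9 and all three nitrogens carry the same groups in both members.

The forecaster reasoned that any effect would have to pass through one saturated carbon and would be muted. It reasoned that the reaction would lean on the alkyne's empty orbital, so a pull on that alkyne should help. The forecaster thought the trifluoromethyl group would pull harder than an oxygen bearing an ester. It expected that pull to make the trifluoromethyl alkyne a slightly better acceptor. The forecaster argued that the carbonate oxygen would partly make up for this from its place one bond nearer the reacting carbon than the fluorines are. A weak contact from the carbonate carbonyl to the azide might add to that. The forecaster concluded that the two barriers would be about the same, with the trifluoromethyl member marginally the lower.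

Energies are given in electronic energy at ωB97M-V/def2-TZVP//B3LYP-D3(BJ)/def2-SVP in the gas phase and a barrier is counted from the separated molecules, unless something else is named. The blind forecast that the two barriers would come out about the same does not hold: the barrier in electronic energy above the separated molecules at ωB97M-V/def2-TZVP//B3LYP-D3(BJ)/def2-SVP in the gas phase for the trifluoromethyl member, 20.2 kcal/mol, is higher than that for the methoxycarbonyloxy member, 19.1 kcal/mol. On the size of the gap, the blind forecast of 0.7 kcal/mol for the gap between the two barriers in electronic energy above the separated molecules at ωB97M-V/def2-TZVP//B3LYP-D3(BJ)/def2-SVP in the gas phase came out 0.4 kcal/mol too small. With the methoxycarbonyloxy group in place of the trifluoromethyl group, the barrier in electronic energy above the separated molecules at ωB97M-V/def2-TZVP//B3LYP-D3(BJ)/def2-SVP in the gas phase of the methoxycarbonyloxy member lies 1.1 kcal/mol below that of the trifluoromethyl member.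

Now for each transition state. The changed group hangs on the methylene at C8. The bond to ask about next is N3-C8, and with it N2-C9. N2-C9 at the transition state of the trifluoromethyl member, 2.12 Å, is shorter than N3-C8, 2.22 Å, and N3-C8 at the transition state of the methoxycarbonyloxy member, 2.23 Å, is longer than N2-C9, 2.10 Å.

Bond order gives a second view of the same two bonds. Bond orders are Wiberg bond orders in the IAO basis, at B3LYP-D3(BJ)/def2-SVP. By that count, at the transition state of the trifluoromethyl member, N2-C9 and N3-C8 are about equally far along. Across the pair, the two members are about the same in the N3-C8 distance, the N2-C9 distance, the mean share of their change in bond order that the two forming bonds have made and the synchronicity, all at the transition state. The transition state is early in both members.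

The step ends at the triazoles `C=Cn1nncc1COC(=O)OC` and `C=Cn1nncc1CC(F)(F)F`. Computed from end to end, the reaction energy in electronic energy between the separate, relaxed molecules of the two sides at ωB97M-V/def2-TZVP//B3LYP-D3(BJ)/def2-SVP in the gas phase for the trifluoromethyl member, -71.7 kcal/mol, is higher than that for the methoxycarbonyloxy member, -74.1 kcal/mol. For a second pair of barriers, the barrier in electronic energy above the separated molecules at B3LYP-D3(BJ)/def2-SVP in the gas phase for the trifluoromethyl member, 13.9 kcal/mol, is higher than that for the methoxycarbonyloxy member, 12.7 kcal/mol.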